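`C[CH:9]=[N+:1]=[N-:2].CS(=O)(=O)[C:3]#[N:6]`

On the left, C9 carries a methyl group and one hydrogen atom and is double-bonded to N1. N1 bears the positive formal charge and is double-bonded in turn to the terminal N2, which bears the negative formal charge. In the partner, C3 carries a methylsulfonyl group and is triple-bonded to N6, a terminal nitrogen atom. The reaction as drawn is `C[CH:9]=[N+:1]=[N-:2].CS(=O)(=O)[C:3]#[N:6]>>CS(=O)(=O)[C:3]1=[N:6][N:2]=[N:1][C@@H:9]1C`. As drawn, from left to right, this step is a 1,3-dipolar cycloaddition of a diazo compound to a nitrile.

Two bonds form, C9-C3 and N2-N6, each joining one end of the chain C9, N1, N2 to one end of the triple bond. C9-N1 drops to a single bond. C3-N6, triple on the left, stands as a double bond on the right. The product holds a five-membered ring of two carbon atoms and three nitrogen atoms, and it carries no formal charges. In that ring C9 bears the methyl group and a hydrogen atom, and C3 bears the methylsulfonyl group, so the sulfur atom stays outside the ring. What the drawing leaves open concerns the energy of the path and the sequence of C9-C3 and N2-N6.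

Bond orders are Wiberg bond orders in the IAO basis and charges are IAO charges. What follows is electronic energy at B3LYP-D3(BJ)/def2-SVP in the gas phase wherever nothing else is named, with each barrier counted from the complex of the two partners. With two new bonds to make, where does the transition state lie? The transition state lies at 32% of the stretch of the path in which the bonds change. The climb to this saddle point amounts to a 3.7 kcal/mol barrier in electronic energy above the complex of the two partners at B3LYP-D3(BJ)/def2-SVP in the gas phase. Beside it stands a 6.5 kcal/mol barrier in electronic energy above the complex of the two partners at ωB97M-V/def2-TZVP//B3LYP-D3(BJ)/def2-SVP in the gas phase. At the transition state, which of the two new bonds has come further? At the transition state, C9-C3 is further along than N2-N6. And how far have the two forming bonds come on average? The two forming bonds have made 26% of their change in bond order at the transition state, on average: by that measure (under 40% early, over 60% late) it is early; where it lies on the way, in per cent of the stretch, is another measure.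

Do the two new bonds change together or one after the other? Along the path C9-C3 changes before N2-N6. The atoms to watch next are C9 and C3, with N2 and N6 beside them. At 49% of the stretch of the path in which the bonds change the electronic energy at B3LYP-D3(BJ)/def2-SVP in the gas phase is 1.2 kcal/mol below the complex of the two partners, with C9-C3 at 1.71 Å (bond order 0.73), N2-N6 at 2.45 Å (0.32). Then attention turns to N2 and N6, the atoms of the ring closure. At 97% of that stretch the energy is -15.7 kcal/mol, with C9-C3 at 1.51 Å (bond order 0.96), N2-N6 at 1.61 Å (0.86). The point at 97% of that stretch is not the path's end: its energy stands 2.8 kcal/mol above the minimum at the product end of the path. The step comes out with a -18.5 kcal/mol reaction energy in electronic energy between the minima at the two ends of the path at B3LYP-D3(BJ)/def2-SVP in the gas phase.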